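Bonds to make, read off `O=c1o[cH:3][c:9](-c2ccccc2)[cH:4][cH:1]1.FC(F)[C:5]#[CH:6]>>O=C1O[C@@H:3]2[C:9](c3ccccc3)=[CH:4][C@H:1]1[C:5](C(F)F)=[CH:6]2`: C1-C5 and C3-C6. Bonds to break: none in this step, and every other change is a change of bond order within the carbon skeleton, which I want straight as well. On the left, `O=c1ccc(-c2ccccc2)co1` is a six-membered ring holding one ring oxygen and one carbonyl carbon, with a phenyl group on one of its ring carbons. The other molecule, `C#CC(F)F`, is a terminal alkyne with a difluoromethyl group on its inner carbon. On the right stands `O=C1O[C@H]2C=C(C(F)F)[C@@H]1C=C2c1ccccc1`, a bridged lactone. The step drawn here, read from left to right, is a Diels-Alder reaction of a 2-pyrone with an alkyne.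

Now the atoms. Going round the ring from the carbonyl carbon, I meet C1, C4, C9, C3 and then the ring oxygen, which closes back onto the carbonyl carbon. With the double bonds written out, C1-C4 and C9-C3 are the ring's two carbon-carbon double bonds, and C4-C9 is the single bond between them. The new bonds go to the two ends of that four-carbon run, C1 and C3.

What each reacting atom carries, as drawn: C1 has one hydrogen and is bonded to the carbonyl carbon. C3 has one hydrogen and is bonded to the ring oxygen. C4 has one hydrogen. C9 has the phenyl group and is bonded to C3. On the alkyne, C5 has the difluoromethyl group and C6 has one hydrogen. So the substituted alkyne carbon C5 bonds to C1, on the carbonyl side, and the terminal carbon C6 bonds to C3, on the oxygen side.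

Order changes, as the product draws them: C4-C9 rises to a double bond. C1-C4 drops to a single bond, and so does C9-C3. C5-C6 goes from a triple bond to a double bond. The carbonyl group and the ring oxygen keep their bonds as drawn, and they end up as the lactone link between C1 and C3. The product therefore has C1 and C3 as bridgeheads, joined by three links of two atoms each: C4 and C9, C5 and C6, and the carbonyl carbon with the ring oxygen. The phenyl group stays on C9, now a doubly bonded carbon, and the difluoromethyl group stays on C5, also doubly bonded.

Counted from the complex of the two partners, the energies are electronic, at B3LYP-D3(BJ)/def2-SVP in the gas phase; how far a bond has come is measured by the share made of its change in Wiberg bond order from end to end of the path. The barrier comes to 22.0 kcal/mol, the reaction energy to -36.8 kcal/mol. The saddle point has C1-C5 at 2.34 Å (bond order 0.27) and C3-C6 at 2.15 Å (bond order 0.37). On the mean the two forming bonds have come 32% of their way at the saddle point; the 157 steps of its class computed alike show a median of 33%, eight of ten between 31% and 35%: this step lies at the lower edge of that span, within a point of its end. Up to a reaction energy of -31.9 kcal/mol, their median, these steps make up the more downhill half, with saddle points at a median of 32%; the other half at 34%: in this class the bonds have come less far at the saddle points of the more downhill steps; this step is of the more downhill half. Three classes, computed alike and ordered by their median reaction energies, each with that median and, behind it, the median of how far the bonds have come at its saddle points: 78 steps of the kind an oxidation of a sulfide or thiophene at sulfur by a peracid: -41.9 kcal/mol, 26%; this step's own class, 157 steps: -31.9 kcal/mol, 33%; 72 steps of the kind a [2,3]-sigmatropic rearrangement of a propargylic sulfenate to an allenyl sulfoxide: +4.1 kcal/mol, 50%. Eight of ten or more of the steps of this step's class keep within 2 points of its median; allow for as much on a next step of the class; less far the more downhill that next step is. At the more reliable ωB97M-V/def2-TZVP the median reaction energy for the oxidation of a sulfide or thiophene at sulfur by a peracid would be about -52 kcal/mol in place of -41.9 kcal/mol. At ωB97M-V/def2-TZVP the median reaction energy for the [2,3]-sigmatropic rearrangement of a propargylic sulfenate to an allenyl sulfoxide would be about -4 kcal/mol in place of +4.1 kcal/mol, so over half of the steps counted for it are downhill, not uphill.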